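The bonds to make and to break carry their atom labels in this reaction: `C=[CH:8][CH:5]=O.C/[CH:7]=[CH:1]\N>>C=[CH:8][CH:7](C)[CH:1](N)[CH:5]=O`. In this step, as in every member of its class, two carbon-carbon bonds form, a carbon-carbon bond breaks and a carbon-carbon double bond becomes a single bond; the members are steps that start from two molecules, all from a public data set and recomputed here. Of a structure only the changing bonds, and which of them have an atom in common, decide on membership; 10 non-hydrogen atoms is the largest member's size.

C1-C5 and C7-C8 are the bonds to make, and C5-C8 is the bond to break. One molecule is acrolein, a chain of three carbons: a methylene end is doubly bonded to C8, and C8 is singly bonded to C5, the aldehyde carbon, which carries the oxygen. The other molecule is an alkene of three carbons, drawn cis, with C1 and C7 sharing the double bond. C1 carries an amino group and C7 carries a methyl group. Each of the four reacting carbons carries one hydrogen as drawn, and both molecules are uncharged.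

C5-C8 breaks, which parts the aldehyde carbon from its neighbour in acrolein. C1-C5 forms, joining the aldehyde carbon to the carbon with the amino group. C7-C8 forms, joining C8 to the carbon with the methyl group. C1-C7 drops to a single bond. At the saddle point C1, C5, C8 and C7 stand in a ring of four atoms. The product is an open chain: C1 now bears the amino group and the aldehyde group, and C7 bears the methyl group and a vinyl group.

The two barriers told here count from the separated molecules; in this class two molecules meet at the saddle point; all at B3LYP-D3(BJ)/def2-SVP in the gas phase, the geometries and harmonic frequencies too. No vibration is ever at rest; what all of them keep at absolute zero is the zero-point energy, and its change enters the barrier. This step has an electronic barrier of 55.3 kcal/mol; with zero-point energy it stands at 56.4 kcal/mol: a correction of +1.1 kcal/mol. In the 186 steps counted for this class the median correction is +0.9 kcal/mol, four in five from +0.1 kcal/mol to +1.5 kcal/mol; this step's correction lies inside that range. On a further step of the class add 0.9 kcal/mol to the electronic barrier and keep a margin of 0.8 kcal/mol: that held in at least four of five counted steps. Applied here the rule yields 56.2 kcal/mol, the calculation 56.4 kcal/mol; that leaves 0.2 kcal/mol, which is inside the margin.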